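Notes for later, two drawings to keep in view: `CC(N)(O[CH2:5]C)[C:7](O)=[O:6]>>CC1(N)O[CH:5](C)[C:7]1(O)[OH:6]` is the first reaction, `C[CH:9]([C:10](N)=O)[CH:2]=[C:4]=O>>C[CH:9]1[C:4](=O)[CH:2]1[C:10](N)=O` the second. What I want to pin down is this: how do the barrier of the ethoxy amino acid closing to an oxetane and the barrier of the ketene closing to a cyclopropanone stand against each other in electronic energy and in free energy, and which of the two is the higher?

Start with the first reaction and just read the drawing. The reactant has one carbon carrying four different groups: a methyl group, an amino group, an ethoxy group and a carboxylic acid group. That carbon gets no label in the drawing, and none of its bonds changes. C5 is the methylene carbon of the ethoxy group, the one bound to the ether oxygen, and it bears H5. C7 is the carbon of the acid group, double-bonded to O6 and single-bonded to a hydroxyl oxygen. Walking from C5 to C7 takes me through the ether oxygen and the unlabelled carbon.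

Now the changes. C5-H5 breaks, and H5 ends up on the carbonyl oxygen: O6-H5 forms. C5-C7 forms, and that closes a four-membered ring of C5, the ether oxygen, the unlabelled carbon and C7. C7-O6 drops to a single bond. The product `C[CH:5]1OC(C)(N)[C:7]1(O)[OH:6]` has no acid group left. C7 is a ring carbon with two hydroxyl groups, one of them new. The ether oxygen is now the ring oxygen, C5 keeps its methyl group and one hydrogen, and the amino and methyl groups stay where they were on the unlabelled carbon.

On to the second reaction. The reactant has a ketene end: C2 is double-bonded to C4, and C4 is double-bonded to its oxygen. C2 bears one hydrogen and is attached to C9. C9 carries a methyl group, one hydrogen and C10, the carbon of a primary amide group. None of the named atoms here is a hydrogen. C9-C10 breaks, and C10-C2 forms: the amide group moves over from C9 to C2. C9-C4 forms, and that closes a three-membered ring of C2, C4 and C9. C2-C4 drops to a single bond. In the product `C[CH:9]1[C:4](=O)[CH:2]1[C:10](N)=O`, C4 is a ring ketone carbon, C2 bears the amide group and C9 bears the methyl group.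

Reading the two drawings against each other: each has four named atoms, each closes a ring that was absent at the start, and in each a double bond of the reactant ends as a single bond. They part in what travels: a hydrogen goes from carbon to oxygen in the first reaction, a whole amide group goes from one carbon to its neighbour in the second. The first ring holds an oxygen and two hydroxyl groups, and the second ring is all carbon with a ketone in it. The first reaction uses up the carbonyl of the acid, while the second ends with both of its carbonyl groups in place. The groups differ as well, an amino group and an ether in one, an amide in the other. The hydrogens of the first reactant sit on the two ethyl carbons, the methyl group, the amino nitrogen and the acid hydroxyl; those of the second sit on the methyl group, C9, C2 and the amide nitrogen.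

With the two drawings side by side, one or more of the bonds that form or break in the first reaction end at a hydrogen atom, in the second reaction none does; both start from one molecule and end as one; the two are paired because their electronic barriers lie within 5.0 kcal/mol, their heavy atoms within three, they share no molecule and are not of one class.

Each barrier is counted from the minimum at the reactant end of the path; all stand at ωB97M-V/def2-TZVP on geometries from B3LYP-D3(BJ)/def2-SVP in the gas phase. A frequency calculation at B3LYP-D3(BJ)/def2-SVP gives the zero-point and thermal terms; the temperature is 298.15 K.

From electronic energy to free energy, the first reaction's barrier in kcal/mol reads 87.4 (electronic energy), 82.9 (zero-point energy added), 82.5 (enthalpy), 84.3 (free energy, harmonic, 1 atm), 83.5 (free energy, low modes after Grimme, 1 M).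

The barrier of the second reaction, kind by kind, in kcal/mol: 87.0 (electronic energy), 84.9 (with zero-point energy), 84.3 (enthalpy), 87.9 (free energy, harmonic, 1 atm), 86.5 (free energy, low modes after Grimme, 1 M).

A move of the standard state from 1 atm to 1 M changes neither free-energy barrier: one species goes in and one saddle point comes out in each reaction. What is left of the last step once the standard state is set aside, -0.8 in the first reaction and -1.4 kcal/mol in the second, is the low modes' treatment after Grimme.

The two barriers, within 1.0 kcal/mol of each other in electronic energy, lie 3.0 kcal/mol apart in free energy (low modes after Grimme, 1 M), the second reaction's the higher. Zero-point energy gives -2.4, the step to enthalpy +0.2, the step to free energy -1.8 and the last step +0.6 kcal/mol to the first reaction's barrier less the second's: in sum -3.4 kcal/mol, from +0.4 kcal/mol in electronic energy to -3.0 kcal/mol in free energy (low modes after Grimme, 1 M); a plus raises the first reaction's barrier against the second's. The largest of the four parts is that of zero-point energy; that step leads in 74 of every 100 pairs of this kind (a hydrogen at the changing bonds in one reaction alone; both from one molecule to one) chosen as this one is, computed alike, in which one step leads at all; what zero-point energy gives, the last step takes back in part. Adding zero-point energy moves the first reaction's barrier by -4.5 and the second reaction's by -2.1 kcal/mol: the first reaction's step is the lower.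

In the drawing of the ethoxy amino acid, C5-H5 sits on the methylene carbon of the ethoxy group, right beside the ether oxygen. Before anything changes the first reaction has eleven bonds to hydrogen as drawn, the second seven. Above 2,500 cm-1 the first reaction has eleven modes in the reactant and ten at the saddle point, the second seven and seven; in both the first count equals the number of bonds to hydrogen atoms; C5-H5, the one bond to hydrogen that breaks in the first reaction, stands beside one such mode that is missing at its saddle point; the second reaction has no bond to hydrogen that breaks and keeps every such mode. Of the two zero-point steps the modes above 2,500 cm-1 give -4.7 in the first reaction and +0.1 kcal/mol in the second, the lower in the first reaction; all other modes together give +0.2 in the first and -2.2 kcal/mol in the second. As in 79 of 100 pairs of this kind, the reaction with a hydrogen among the atoms whose bonds form or break has the lower zero-point step; this share is counted over all pairs of the kind, and asks only which zero-point step is the lower. In the first reaction one stretch of a bond to hydrogen, a mode above 2,500 cm-1, is there in the reactant and not at the saddle point: that of the bond that breaks; its zero-point energy comes off the barrier; the modes above 2,500 cm-1 put 4.8 kcal/mol between the two zero-point steps, and all other modes together close 2.4 kcal/mol of that gap again.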